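`C[N:3]1[C:2](=[O:8])[C:7](=O)[CH:4]=[C:6]1c1ccc(C(=O)C(F)(F)F)cc1`

Question: how high is the barrier of the step below at each of six levels of theory, and how far do those levels differ?

Two bonds, N3-C2 and C2-C7, have to break in `C[N:3]1[C:2](=[O:8])[C:7](=O)[CH:4]=[C:6]1c1ccc(C(=O)C(F)(F)F)cc1>>C/[N:3]=[C:6](\c1ccc(C(=O)C(F)(F)F)cc1)[CH:4]=[C:7]=O.[C-:2]#[O+:8]`, and no new bond is drawn. Both of them end at C2, so that atom leaves with O8 attached. Cutting them opens the five-membered ring of N3, C2, C7, C4 and C6, and C2 departs with O8 as carbon monoxide, with C2-O8 rising from a double to a triple bond. What stays behind is an open chain: N3-C6 rises to a double bond, C7-C4 rises to a double bond, and C4-C6 drops to a single bond. C7 keeps its oxygen, N3 keeps its methyl group, and the benzene ring on C6 carries its trifluoroacetyl group through unchanged. As drawn, from left to right, this step is a loss of carbon monoxide from a pyrrole-2,3-dione to an imidoylketene.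

The saddle point and the minima on both sides were optimised at B3LYP-D3(BJ)/def2-SVP, and each other level is a single point on those geometries. Two questions stand open. What does going from the level of the geometry to each other level do to the barrier? And what does each level make of the barrier and of the reaction energy themselves? Energies are given in electronic energy at B3LYP-D3(BJ)/def2-SVP in the gas phase, unless something else is named, and a barrier is counted from the reactant at its lowest located minimum.

For a change of basis set alone, set against B3LYP-D3(BJ)/def2-SVP, B3LYP-D3(BJ)/6-31G(d)//B3LYP-D3(BJ)/def2-SVP lowers the barrier, counted from the reactant at its lowest located minimum, by 2.1 kcal/mol, both in electronic energy in the gas phase. With another functional and another basis set at once, set against B3LYP-D3(BJ)/def2-SVP, M06-2X/def2-TZVP//B3LYP-D3(BJ)/def2-SVP lowers the barrier, counted from the reactant at its lowest located minimum, by 2.1 kcal/mol, both in electronic energy in the gas phase. A further functional comes with two basis sets. For the first of them, set against B3LYP-D3(BJ)/def2-SVP, PBE0-D3(BJ)/def2-SVP//B3LYP-D3(BJ)/def2-SVP raises the barrier, counted from the reactant at its lowest located minimum, by 7.5 kcal/mol, both in electronic energy in the gas phase. For the second, set against B3LYP-D3(BJ)/def2-SVP, PBE0-D3(BJ)/def2-TZVP//B3LYP-D3(BJ)/def2-SVP raises the barrier, counted from the reactant at its lowest located minimum, by 3.3 kcal/mol, both in electronic energy in the gas phase. The last level brings another functional again, and set against B3LYP-D3(BJ)/def2-SVP, ωB97X-D/def2-TZVP//B3LYP-D3(BJ)/def2-SVP moves the barrier, counted from the reactant at its lowest located minimum, by 1.0 kcal/mol, which counts as about the same, both in electronic energy in the gas phase.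

How high, then, does the saddle point stand at each level? With the saddle point and the minima on both sides kept as optimised at B3LYP-D3(BJ)/def2-SVP, the barrier in electronic energy above the reactant at its lowest located minimum in the gas phase comes to 44.8 kcal/mol at B3LYP-D3(BJ)/def2-SVP, 42.7 kcal/mol at B3LYP-D3(BJ)/6-31G(d), 42.7 kcal/mol at M06-2X/def2-TZVP, 52.3 kcal/mol at PBE0-D3(BJ)/def2-SVP, 48.0 kcal/mol at PBE0-D3(BJ)/def2-TZVP and 45.8 kcal/mol at ωB97X-D/def2-TZVP.

Now the two sides of the step, with the ring compound `CN1C(=O)C(=O)C=C1c1ccc(C(=O)C(F)(F)F)cc1` on the left and `C/N=C(/C=C=O)c1ccc(C(=O)C(F)(F)F)cc1` beside `[C-]#[O+]` on the right. The level of the geometry has a reaction energy of 40.7 kcal/mol in electronic energy between the separate, relaxed molecules of the two sides at B3LYP-D3(BJ)/def2-SVP in the gas phase. The single points, in the same order as above, give a reaction energy of 38.4 kcal/mol in electronic energy between the separate, relaxed molecules of the two sides at B3LYP-D3(BJ)/6-31G(d)//B3LYP-D3(BJ)/def2-SVP in the gas phase and a reaction energy of 29.7 kcal/mol in electronic energy between the separate, relaxed molecules of the two sides at M06-2X/def2-TZVP//B3LYP-D3(BJ)/def2-SVP in the gas phase. Then come a reaction energy of 49.5 kcal/mol in electronic energy between the separate, relaxed molecules of the two sides at PBE0-D3(BJ)/def2-SVP//B3LYP-D3(BJ)/def2-SVP in the gas phase and a reaction energy of 41.0 kcal/mol in electronic energy between the separate, relaxed molecules of the two sides at PBE0-D3(BJ)/def2-TZVP//B3LYP-D3(BJ)/def2-SVP in the gas phase. The last of them gives a reaction energy of 33.2 kcal/mol in electronic energy between the separate, relaxed molecules of the two sides at ωB97X-D/def2-TZVP//B3LYP-D3(BJ)/def2-SVP in the gas phase.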